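`O=[C:9]1[O:4][CH2:5][CH:8]=[CH:3][C@@H:2]1Cc1ccccc1`

The forecaster reasoned from one look at the lactone that the ring should open by losing C2-C9 and C5-O4 in a single movement, with the two bonds stretching to different degrees.

The step drawn here, read from left to right, is a retro-hetero-Diels-Alder loss of carbon dioxide from a 3,6-dihydro-2-pyranone to a diene.

Keeping the drawing straight for later: in `O=[C:9]1[O:4][CH2:5][CH:8]=[CH:3][C@@H:2]1Cc1ccccc1` the ring has six atoms, with C9 the carbonyl carbon, O4 the ring oxygen, C5 a methylene, C8 and C3 the ring double bond, and C2 the ring carbon that bears the benzyl group. On the way to the products C2-C9 and C5-O4 break, C2-C3 and C8-C5 each rise to a double bond, C3-C8 drops to a single bond, and O4-C9 rises to a double bond. C9 leaves with O4 and the carbonyl oxygen as carbon dioxide, and the benzyl group stays on C2 of the diene.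

Now the reasoning on the lengths. The forecaster reasoned that C5-O4 belongs to the ester linkage and is polarized, so negative charge could collect on O4 as the bond stretches. It reasoned that C2-C9 is less polar and would break more reluctantly. It expected C2-C9 to stretch less than C5-O4 in relative terms. The forecaster assumed that carbon-carbon bonds start longer, and that both bonds would reach one common range of lengths.

For the energy, the forecaster argued that two sigma bonds would be lost with only partial repayment from the new pi bonds. It expected the benzyl group and the growing conjugation of the diene to trim the barrier slightly. It guessed a barrier from that balance. The forecaster expected the two sides of the step to lie close in energy, so the transition state should sit near the middle of the path, with both bonds partly broken.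

On to the calculation, one item at a time. Start with the carbon-carbon bond. The calculation takes it from a C2-C9 distance of 1.53 Å at the reactant end of the path to a C2-C9 distance of 1.82 Å at the transition state. The forecast of 2.30 Å for C2-C9 was 0.48 Å too long.

Now the carbon-oxygen bond. The optimised path carries it from a C5-O4 distance of 1.43 Å at the reactant end of the path to a C5-O4 distance of 2.14 Å at the transition state. The forecast of 2.05 Å for C5-O4 was 0.09 Å too short, which counts as a hit.

How far has each bond come by the saddle point? For the record, charges are IAO charges and bond orders are Wiberg bond orders in the IAO basis, at B3LYP-D3(BJ)/def2-SVP. The two breaking bonds stand at a C2-C9 bond order of 0.57 at the transition state and a C5-O4 bond order of 0.30. C2-C9 has made 40% of its change in bond order, and C5-O4 has made 68% of its change in bond order. The two breaking bonds have made 54% of their change in bond order on average. The blind forecast that the transition state would be central holds: the saddle point is central.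

Some detail worth keeping on that structure. The carbon chain of the diene carries a C2-C3 bond order of 1.30 at the transition state, a C8-C5 bond order of 1.49 and a C3-C8 bond order of 1.43. The departing carbon dioxide unit has an O4-C9 bond order of 1.53. As for the sequence, along the path C2-C9 lags behind C5-O4. The path has a single stage, with a synchronicity of 0.74 at the transition state.

Energies last, and a note on them comes ahead of any value: energies are given in electronic energy at ωB97M-V/def2-TZVP//B3LYP-D3(BJ)/def2-SVP in the gas phase, unless something else is named, and a barrier is counted from the reactant at its lowest located minimum. The overall step comes out with a reaction energy in electronic energy between the separate, relaxed molecules of the two sides at ωB97M-V/def2-TZVP//B3LYP-D3(BJ)/def2-SVP in the gas phase that comes to -0.1 kcal/mol.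

And how high is the climb? Keeping the structures of the saddle point and of the minima on both sides as B3LYP-D3(BJ)/def2-SVP gave them, the barrier in electronic energy above the reactant at its lowest located minimum in the gas phase is 39.0 kcal/mol at B3LYP-D3(BJ)/def2-SVP, 47.3 kcal/mol at M06-2X/6-31G(d), 42.1 kcal/mol at PBE0-D3(BJ)/def2-TZVP, 42.5 kcal/mol at ωB97X-D/6-311+G(d,p) and 44.4 kcal/mol at ωB97M-V/def2-TZVP. The blind forecast of 44.0 kcal/mol for the barrier in electronic energy above the reactant at its lowest located minimum at ωB97M-V/def2-TZVP//B3LYP-D3(BJ)/def2-SVP in the gas phase was 0.4 kcal/mol too low, which counts as a hit.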